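Which groups sit at the reacting atoms of `CC(C)[C:2]#[N+:6][O-:8].C/[CH:4]=[N:1]/C>>CC(C)[C:2]1=[N:6][O:8][C@H:4](C)[N:1]1C`? In the first molecule, C2 bears an isopropyl group and is triple-bonded to N6, which carries a formal positive charge; N6 is joined to O8, which carries a formal negative charge. In the second molecule, C4 bears a methyl group and a hydrogen and is double-bonded to N1, and N1 bears a methyl group.

The step drawn here, read from left to right, is a 1,3-dipolar cycloaddition of a nitrile oxide to an imine.

Which atoms of the two molecules become joined? C2 of the nitrile oxide meets N1 of the imine, and C2-N1 forms. O8 meets C4, and O8-C4 forms. At the saddle point the reacting atoms form a ring of five atoms.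

What becomes of the multiple bonds? N1-C4 drops to a single bond. C2-N6, drawn triple in the nitrile oxide, is drawn double in the product.

What is new in the product? It has a five-membered ring holding one oxygen and two nitrogens, and both formal charges are gone. C4 is now a stereocentre, bearing O8, N1, its methyl group and its hydrogen.

How high is the barrier of this step?

On geometries from B3LYP-D3(BJ)/def2-SVP throughout: electronic energies in the gas phase, with barriers from the separated molecules.

The barrier of this step: 13.8 kcal/mol at B3LYP/def2-SVP; 6.0 kcal/mol at B3LYP-D3(BJ)/def2-SVP; the move, -7.8 kcal/mol.

Its class, 76 steps computed alike, has a median of -7.6 kcal/mol for that change, with eight of ten from -9.1 kcal/mol to -5.9 kcal/mol: this step lies inside that span.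

On a next step computed alike the B3LYP/def2-SVP barrier and the class's median together estimate the barrier that B3LYP-D3(BJ)/def2-SVP would give, allowance 1.7 kcal/mol: no fewer than eight of ten counted steps lay within the allowance.

Left as they are, this step's two barriers are 7.8 kcal/mol apart; the class's median added gives a sum of 6.2 kcal/mol, 0.2 kcal/mol away: within the allowance.

This step does not belong to the 76 steps counted.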